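Notes to self on the four-ring closure between `C[C:6](C)=[CH:1]N` and `N[CH:7]=[O:2]`, giving `CC1(C)[C@H](N)O[C@H]1N`.

Start with what sits where. In the alkene partner, C1 carries an amino group and one hydrogen, and C6 carries two methyl groups. In the other partner, C7 carries an amino group and a hydrogen and is doubly bonded to O2. In the product, C6, C7, O2 and C1 make up a ring of four atoms with one oxygen in it. C6-C7 forms and C1-O2 forms. C6-C1 drops to a single bond, and so does C7-O2. The labelled version, to keep the numbering straight: `C[C:6](C)=[CH:1]N.N[CH:7]=[O:2]>>C[C:6]1(C)[C@H:7](N)[O:2][C@H:1]1N`.

What would one expect from the drawings alone? The forecaster reasoned that the amino group on C1 pushes electron density to C6, so that C6 should be the attacking end of the alkene. It thought of C7 as the end that takes the attack, though weakened by its own amino group. The forecaster concluded that C6 would bond to C7 to begin with, and that O2 would swing onto C1 only afterwards. It reasoned that a charge-separated species should not last as a minimum in the gas phase. The path was expected to have a single saddle point and then a separate closing phase, that is, two stages. The forecaster argued that the barrier should be raised by the deactivated carbonyl group, by the two methyl groups at the attacking carbon and by the small ring being made. With one bond expected to be far along and the other still long, the forecaster judged that the transition state would be central.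

Now along the path. Conventions to fix beforehand: the level is B3LYP-D3(BJ)/def2-SVP in the gas phase and the energies are given in electronic energy, unless something else is named; a barrier is counted from the complex of the two partners. Also, charges are IAO charges and bond orders are Wiberg bond orders in the IAO basis.

Where do the two contacts stand on the way up? The thing to look at is the pair of distances across the ring: at 23% of the stretch of the path in which the bonds change the electronic energy at B3LYP-D3(BJ)/def2-SVP in the gas phase is 37.3 kcal/mol above the complex of the two partners, with C6-C7 at 2.05 Å (bond order 0.24), C1-O2 at 2.36 Å (0.05).

How high is the top? The calculation gives a barrier in electronic energy above the complex of the two partners at B3LYP-D3(BJ)/def2-SVP in the gas phase that comes to 49.5 kcal/mol. A single point on the same geometry yields a barrier in electronic energy above the complex of the two partners at ωB97M-V/def2-TZVP//B3LYP-D3(BJ)/def2-SVP in the gas phase that comes to 47.7 kcal/mol. On the height, the blind forecast of 32.0 kcal/mol for the barrier in electronic energy above the complex of the two partners at B3LYP-D3(BJ)/def2-SVP in the gas phase lies 17.5 kcal/mol under the calculated value.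

Where does the top lie? The transition state comes at 45% of the stretch of the path in which the bonds change. The blind forecast that the transition state would be central holds: judged by how far the bond changes have come, the transition state is central.

Next, look at the product side, and there at the oxygen end of the ring: at 76% of the stretch of the path in which the bonds change the electronic energy at B3LYP-D3(BJ)/def2-SVP in the gas phase is 36.4 kcal/mol above the complex of the two partners, with C6-C7 at 1.57 Å (bond order 0.90), C1-O2 at 1.89 Å (0.61).

That leaves the question of sequence. C6-C7 reaches half of its change at 38% of the stretch of the path in which the bonds change, and C1-O2 reaches half of its change at 61% of that stretch. Concerning which bond goes when, the blind forecast that C6-C7 would change before C1-O2 along the path holds: along the path C6-C7 changes before C1-O2. As for how the path is divided up, the forecast that the path would run in two stages does not hold: along the path the bonds change in one stage.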